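A: The forecaster thought of a shift around a ring on seeing `C/[CH:2]=[CH:9]/[CH2:5][CH2:8]/[CH:1]=[CH:4]/c1ccoc1` set beside `C[C@@H:2]([CH:9]=[CH2:5])[C@H:4](c1ccoc1)[CH:1]=[CH2:8]`. Read the drawn structures with me. C5-C8 is the single bond in the middle of the chain, and it breaks. C2-C4 joins the two outer alkene carbons, and it forms. C2 carries the methyl group and C4 carries the furyl group.

B: And the reacting atoms?

A: C2, C9, C5, C8, C1 and C4 form a ring of six atoms at the transition state, in the boat shape.

B: What did the forecaster make of the boat?

A: The forecaster reasoned that the boat arrangement would cost extra energy against the staggered alternative. It expected the barrier of this route to be raised by that cost.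

B: How did the two substituents enter the argument?

A: The forecaster argued that both groups stabilise the double bonds of the reactant, and that this support would be gone once C2 and C4 are saturated. It expected the product, with its two terminal alkenes, to lie above the reactant. The forecaster concluded that the transition state should therefore be late.

B: What about the two partial bonds?

A: The forecaster thought that the methyl and furyl groups could let the two allyl-like fragments carry some unpaired character. It expected both distances to be long for that reason. The forming bond should, in the forecaster's view, be the shorter of the two.

B: Then let us go through the computed structure, starting with the new bond.

A: The optimised saddle point has C2-C4 at 2.34 Å at the transition state. On that distance, the forecast of 2.15 Å for C2-C4 came out 0.19 Å too short.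

B: What is the end value of that bond?

A: The path finishes with C2-C4 at 1.57 Å at the product end of the path.

B: Now the bond that opens.

A: It starts as C5-C8 at 1.55 Å at the reactant end of the path, and the saddle point shows C5-C8 at 2.43 Å at the transition state. The forecast of 2.25 Å for C5-C8 came out 0.18 Å too short.

B: How far have the two bonds come in bond order? Define the term, please.

A: Here by bond order is meant the Wiberg bond order in the IAO basis, by charge the IAO charge, at B3LYP-D3(BJ)/def2-SVP. On that scale C2-C4 has made 36% of its change in bond order at the transition state, while C5-C8 has made 73% of its change in bond order.

B: And averaged over the pair?

A: In the calculation the two forming and breaking bonds have made 55% of their change in bond order on average. As to where the saddle point lies, the blind forecast that the transition state would be late does not hold: the saddle point is central.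

B: That leaves the energies. Which convention applies?

A: Throughout, barriers are counted from the reactant at its lowest located minimum; unless something else is named they are given in electronic energy, in the gas phase, at ωB97M-V/def2-TZVP//B3LYP-D3(BJ)/def2-SVP.

B: What separates the two sides?

A: The calculation gives a reaction energy of 5.4 kcal/mol in electronic energy between the separate, relaxed molecules of the two sides at ωB97M-V/def2-TZVP//B3LYP-D3(BJ)/def2-SVP in the gas phase.

B: And the height of the boat route?

A: The climb to the saddle point is a barrier in electronic energy above the reactant at its lowest located minimum at ωB97M-V/def2-TZVP//B3LYP-D3(BJ)/def2-SVP in the gas phase that comes to 48.2 kcal/mol. The blind forecast of 40.0 kcal/mol for the barrier in electronic energy above the reactant at its lowest located minimum at ωB97M-V/def2-TZVP//B3LYP-D3(BJ)/def2-SVP in the gas phase came out 8.2 kcal/mol too low.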